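A: Start with the two reactants, `C=[C:2]([CH2:9]C)[C:7](C)=[C:4]=O` and `C=[C:2]([CH2:9]C)[C:7](O)=[C:4]=O`. In both, C2 carries a methylene end through a double bond and an ethyl group through C9, and it is joined to C7. C7 is joined to C4, which carries the oxygen. The group that differs sits on C7: methyl in one member, hydroxy in the other.

B: What has to happen to these atoms?

A: C9-C4 forms and C9-C2 breaks, so C9 moves from C2 to C4. C7-C2 rises to a double bond and C7-C4 drops to a single bond. The varied group therefore stands on the atom between the two carbons that trade C9, and C7 itself makes and breaks no bond to C9.

B: What would one expect from the structures alone?

A: The forecaster pictured a bridged and strongly polarized arrangement. It reasoned that C2 would take on cationic character as C9 left. It argued that the hydroxy group would feed electron density into C2 more strongly than the methyl group. It expected the hydroxyl hydrogen to reach toward the ketene oxygen in a weak internal contact. The forecaster expected conjugation of the hydroxy group in the reactant to offset part of that benefit. It concluded that the hydroxy member would have the lower barrier and that the offset would trim the gap between the two. The level is ωB97M-V/def2-TZVP//B3LYP-D3(BJ)/def2-SVP in the gas phase and the energies are given in electronic energy, unless something else is named; a barrier is counted from the minimum at the reactant end of the path. On the direction of the effect: the blind forecast that the hydroxy member would have the lower barrier holds: the barrier in electronic energy above the minimum at the reactant end of the path at ωB97M-V/def2-TZVP//B3LYP-D3(BJ)/def2-SVP in the gas phase for the methyl member, 78.8 kcal/mol, is higher than that for the hydroxy member, 76.5 kcal/mol. The blind forecast of 3.0 kcal/mol for the gap by which the hydroxy member would lie below the other, both barriers taken in electronic energy above the minimum at the reactant end of the path at ωB97M-V/def2-TZVP//B3LYP-D3(BJ)/def2-SVP in the gas phase, came out 0.7 kcal/mol too large, which counts as a hit.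

B: How far apart do the two barriers lie, then?

A: In the calculation, the barrier in electronic energy above the minimum at the reactant end of the path at ωB97M-V/def2-TZVP//B3LYP-D3(BJ)/def2-SVP in the gas phase of the hydroxy member lies 2.3 kcal/mol below that of the methyl member.

B: Now the transition states. The reacting atoms C9, C2, C7 and C4 form a ring of four atoms there, and the varied group stands on C7. Take the forming bond, C9-C4: how long is it in each member?

A: The charges are IAO charges and the bond orders are of Wiberg's kind, in the IAO basis, at B3LYP-D3(BJ)/def2-SVP. For that bond, C9-C4 at the transition state of the hydroxy member, 2.01 Å, is longer than that bond at the transition state of the methyl member, 1.89 Å.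

B: And the breaking bond, C9-C2, at the other neighbour of C7?

A: Here C9-C2 at the transition state of the methyl member, 2.00 Å, is shorter than that bond at the transition state of the hydroxy member, 2.11 Å.

B: How do the two bonds stand within each member?

A: C9-C2 at the transition state of the methyl member, 2.00 Å, is longer than C9-C4, 1.89 Å, and at the transition state of the methyl member, C9-C2 and C9-C4 are about equally far along. Turning to the other member, C9-C4 at the transition state of the hydroxy member, 2.01 Å, is shorter than C9-C2, 2.11 Å. Along the path, the transition state is central in both members.

B: What charges sit on C9, C2 and C4?

A: The charge on C9 at the transition state of the methyl member, -0.33 e, and that at the transition state of the hydroxy member, -0.32 e, are about the same. Next, the charge on C2 at the transition state of the methyl member, 0.15 e, is more positive than that at the transition state of the hydroxy member, 0.09 e, and the charge on C4 at the transition state of the methyl member, 0.39 e, is more positive than that at the transition state of the hydroxy member, 0.34 e.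

B: Where does the step end?

A: For the step as a whole, the reaction energy in electronic energy between the minima at the two ends of the path at ωB97M-V/def2-TZVP//B3LYP-D3(BJ)/def2-SVP in the gas phase for the hydroxy member, -3.9 kcal/mol, is lower than that for the methyl member, 6.3 kcal/mol.

B: Does the C9-C2 distance at the transition state go along with the barrier in this pair?

A: In this pair the lower barrier in electronic energy above the minimum at the reactant end of the path at ωB97M-V/def2-TZVP//B3LYP-D3(BJ)/def2-SVP in the gas phase goes with the longer C9-C2 distance at the transition state.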